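`C[C:3](=[O:5])/[CH:4]=[CH:8]\[O:1][CH:9]=O>>C/[C:3]([O:5][CH:9]=O)=[CH:4]/[CH:8]=[O:1]`

`C[C:3](=[O:5])/[CH:4]=[CH:8]\[O:1][C:9](=O)C(F)F>>C/[C:3]([O:5][C:9](=O)C(F)F)=[CH:4]/[CH:8]=[O:1]`

As drawn, from left to right, either reaction is a 1,5-shift of an acyl group between the two oxygens of an enol ester of a 1,3-dicarbonyl compound.

The one change between the two structures is the group on C9: a hydrogen atom in the hydrogen member, a difluoromethyl group in the difluoromethyl member. The rest of the drawing is shared. Each reactant is a methyl ketone, with O5 doubly bonded to C3 and C3 joined through C4 to C8. C4-C8 is a carbon-carbon double bond, and C8 carries O1, the enol oxygen. O1 is acylated by C9: the hydrogen member is a formate ester of the enol, the difluoromethyl member a difluoroacetate ester of it. C9 also holds a carbonyl oxygen with no label, which keeps its double bond. In both reactions O5-C9 forms and O1-C9 breaks. C9 is the carbon that changes partners: the varied group sits directly on an atom that gains one bond and loses another. Along the chain, O5-C3 drops to a single bond, C3-C4 rises to a double bond, C4-C8 drops to a single bond, and C8-O1 rises to a double bond. Each product is an enol ester with the acyl group on O5, and an aldehyde at C8 with O1 as its carbonyl oxygen.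

The two barriers have the same kind of zero: the reactant at its lowest located minimum; no structure is optimised anew for either level: the geometries are those of B3LYP-D3(BJ)/def2-SVP; electronic energy and the gas phase apply to every barrier here; gaps of 1.0 kcal/mol or less are left uncalled.

For the hydrogen member the barrier at M06-2X/def2-TZVP is 18.1 kcal/mol, for the difluoromethyl member it is 14.9 kcal/mol; the gap is 3.2 kcal/mol, and the lower barrier is the difluoromethyl member's.

At ωB97M-V/def2-TZVP the barrier is 15.9 kcal/mol for the hydrogen member and 12.7 kcal/mol for the difluoromethyl member; the gap is 3.2 kcal/mol, and the lower barrier is the difluoromethyl member's.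

Set against M06-2X/def2-TZVP, ωB97M-V/def2-TZVP moves the hydrogen member's barrier by -2.2 kcal/mol and the difluoromethyl member's by -2.2 kcal/mol; the gap, the difluoromethyl member's barrier less the hydrogen member's, stays at -3.2 kcal/mol: unchanged to the tenth.

Taking the counted pairs of the class together, 311 pairs of 235 reactions, a gap moves by 0.2 kcal/mol in the median where a barrier moves by 2.3 kcal/mol (sizes alone), and by 0.4 kcal/mol or less in eight pairs of ten; among the 170 pairs with a called gap at M06-2X/def2-TZVP the order is the same at ωB97M-V/def2-TZVP for 158, the other way round for none and too close to call for 12; this pair is among those counted.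

For a further pair of this class, the gap at ωB97M-V/def2-TZVP is estimated as the gap at M06-2X/def2-TZVP, plus or minus 0.4 kcal/mol in eight cases of ten; against a gap's 0.2 kcal/mol, a barrier's own median move is 2.3 kcal/mol: twice as much or more; these numbers leave aside how near either level comes to the truth.

The gap of this pair moves by 0.0 kcal/mol, which lies within the 0.4 kcal/mol that covers eight cases of ten; the difluoromethyl member has the lower barrier at M06-2X/def2-TZVP and at ωB97M-V/def2-TZVP alike: the order holds.

How often such an estimate holds was counted on some computed cases of the class; for further cases it may hold less often.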